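Groups around the reacting atoms, read off the drawing: `FC(F)(F)[C:2]([CH:3]=[C:7]=[O:5])=[O:9].Fc1ccc([C:1]#[CH:6])cc1>>Fc1ccc(-[c:1]2[o:9][c:2](C(F)(F)F)[cH:3][c:7](=[O:5])[cH:6]2)cc1`. As drawn, from left to right, this step is a [4+2] cycloaddition of an alpha-oxoketene with an alkyne to a 4H-pyran-4-one. In the ketene partner, `[O:5]=[C:7]=[CH:3][C:2](=[O:9])C(F)(F)F`, the trifluoromethyl group sits on C2, the carbonyl carbon that carries O9. C2 is bonded to C3, which bears one hydrogen, and C3 has a double bond to C7, the ketene carbon. C7 carries O5 and nothing else beyond C3. Note to self: the trifluoromethyl group is next to O9, one of the two atoms of this partner that react, and the other one, C7, has no substituent on it apart from O5. In the alkyne, `[CH:6]#[C:1]c1ccc(F)cc1`, the triple bond joins C1 and C6. C1 bears the fluorophenyl ring, with the fluorine para to the alkyne, and C6 is the terminal carbon with its one hydrogen. Two bonds form: O9-C1 and C7-C6. So the oxygen O9 goes to the aryl-bearing alkyne carbon, and the ketene carbon goes to the hydrogen-bearing one. O5 takes part in neither new bond. Inside the old chain, O9-C2 drops to a single bond, C2-C3 rises to a double bond and C3-C7 drops to a single bond. C1-C6 is a triple bond in the alkyne and a double bond in the product. New in the product is a six-membered ring with O9 as its ring oxygen: C1 now bears O9 beside the aryl group, and C7 is a ring carbonyl carbon bearing O5. Geometries from B3LYP-D3(BJ)/def2-SVP; on them electronic energies in the gas phase, barriers from the separated molecules. This step's barrier is 14.2 kcal/mol at M06-2X/def2-TZVP and 14.1 kcal/mol at ωB97M-V/def2-TZVP: it moves by -0.1 kcal/mol. Eight of ten of the 127 steps of its class computed alike show a move between -1.6 kcal/mol and -0.3 kcal/mol, with a median of -1.0 kcal/mol: this step lies over the upper end of that span. For a next step of this class computed alike: add the class's median to the barrier at M06-2X/def2-TZVP and allow for 0.7 kcal/mol: in eight of ten or more of these steps the sum lay that near the barrier at ωB97M-V/def2-TZVP. For this step the sum is 13.2 kcal/mol and the barrier at ωB97M-V/def2-TZVP 14.1 kcal/mol: 0.9 kcal/mol apart, outside the allowance; without the median added the miss is 0.1 kcal/mol; this step is itself among the 127 steps counted.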